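The question: for the reaction `[H]/N=[CH:1]\[C:2](N)=[CH:9]/N>>N=[C:1]=[C:2](N)[CH2:9]N`, which bonds change, where on the path does the transition state lie, and how high is the barrier?

The bond to be made is C9-H1 and the bond to be broken is C1-H1. H1 starts on C1, the carbon that also carries a double bond to nitrogen and a single bond to C2. It has to reach C9, which is joined to C2 by a double bond and carries an amino group and a hydrogen of its own. C2 stands between the two carbons and keeps its amino group in both drawings, so H1 travels from one neighbour of C2 to the other. The drawn structures also demand a change in the carbon chain: C2-C1 rises to a double bond, and C2-C9 drops to a single bond. In the drawn product C1 has double bonds on both sides, one to nitrogen and one to C2, while C9 is a saturated carbon bearing two hydrogens, an amino group and C2. At the transition state the reacting atoms form a ring of four atoms.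

Three questions stay open. Where along the stretch in which the bonds change does the transition state lie? Do C1-H1 and C9-H1 change together or one after the other? How high is the climb to it?

To answer them, the path is followed from the reactant end to the product end, with the two bonds to H1 as the things to watch. What follows is electronic energy at B3LYP-D3(BJ)/def2-SVP in the gas phase wherever nothing else is named, with each barrier counted from the minimum at the reactant end of the path. Bond orders are Wiberg bond orders in the IAO basis.

Near the start of the stretch the place to look is H1 itself, between C1 and C9. At 4% of the stretch of the path in which the bonds change the electronic energy at B3LYP-D3(BJ)/def2-SVP in the gas phase is 52.8 kcal/mol above the minimum at the reactant end of the path, with C9-H1 at 2.00 Å (bond order 0.04), C1-H1 at 1.12 Å (0.86).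

The next place to look is the top of the climb. Where is that top? The transition state comes at 50% of the stretch of the path in which the bonds change, and judged by how far the bond changes have come, the transition state is central. For its height, the calculation gives a barrier of 74.6 kcal/mol in electronic energy above the minimum at the reactant end of the path at B3LYP-D3(BJ)/def2-SVP in the gas phase. Beside it stands a barrier of 78.1 kcal/mol in electronic energy above the minimum at the reactant end of the path at ωB97M-V/def2-TZVP//B3LYP-D3(BJ)/def2-SVP in the gas phase.

Now the two bonds to H1. Along the path C1-H1 and C9-H1 change together. C1-H1 reaches half of its change at 51% of the stretch of the path in which the bonds change, and C9-H1 reaches half of its change at 54% of that stretch. For the four bonds named at the outset, along the path the bonds change in one stage.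

Beyond the top the same two distances remain the things to look at, near the close of the stretch. At 93% of the stretch of the path in which the bonds change the electronic energy at B3LYP-D3(BJ)/def2-SVP in the gas phase is 48.3 kcal/mol above the minimum at the reactant end of the path, with C9-H1 at 1.14 Å (bond order 0.87), C1-H1 at 1.87 Å (0.05).

At 93% of that stretch the path is not yet at its end: the energy there lies 31.1 kcal/mol above the minimum at the product end of the path. The step has a reaction energy in electronic energy between the minima at the two ends of the path at B3LYP-D3(BJ)/def2-SVP in the gas phase that comes to 17.2 kcal/mol.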